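Question: for the step `C/[CH:1]=[S+:7]/[O-:8].N#CC[C:4]1=[CH:5]CCCC1>>C[C@@H:1]1[S:7][O:8][C@H:5]2CCCC[C@@:4]12CC#N`, how long are the forming bonds at the transition state, how far have they come there, and how high is the barrier?

The forecaster could see the structures, the bonds that change, the level of theory and the medium. Every number of the calculation stayed hidden from it. The step drawn here, read from left to right, is a 1,3-dipolar cycloaddition of a sulfine (a thiocarbonyl oxide) to an alkene. The group on the reacting carbon of the ring sits under the dipole's middle atom, and the ring that holds the reacting double bond points away from that atom. Partner A is `C/[CH:1]=[S+:7]/[O-:8]`, which bears C1, S7 and O8, and partner B is `N#CC[C:4]1=[CH:5]CCCC1`, which bears C4 and C5.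

In partner A, C1 carries a methyl group and is double-bonded to S7, which bears a formal positive charge, and O8 on S7 bears a formal negative charge. In partner B, C4 is the ring carbon that carries the cyanomethyl group, and C5 is the ring methine at the other end of the double bond. As drawn, C1-C4 forms and O8-C5 forms, so two bonds form and a five-membered ring closes through C1, S7, O8, C5 and C4, fused to the six-membered ring. C1-S7 drops to a single bond, and C4-C5 drops to a single bond.

The forecaster reasoned that C4 would become quaternary and that C1 would arrive with its methyl group, so it expected the carbon-carbon bond to lag. It thought that the small O8 attacking the methine C5 would make the carbon-oxygen bond the more advanced. The forecaster reasoned that the sulfur atom would hold C1 and O8 apart, and it expected the carbon-carbon bond to stay the longer of the two at the transition state. The forecaster concluded that the average over both bonds would give a central transition state. For the height, the forecaster judged that the alkene would lack electronic activation and that the sulfine would be a fairly reactive dipole. It expected the entropy cost of bringing two molecules together to come on top of the electronic barrier.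

Now the calculation. The path runs in one stage. Its saddle point has a C1-C4 distance of 2.22 Å at the transition state. The forecast of 2.35 Å for C1-C4 is 0.13 Å longer than the calculated value and counts as a hit. At the oxygen end stands an O8-C5 distance of 2.18 Å. The forecast of 2.05 Å for O8-C5 is 0.13 Å shorter than the calculated value and counts as a hit. The product closes the ring with a C1-C4 distance of 1.55 Å at the product end of the path and an O8-C5 distance of 1.42 Å.

How far have the bonds come by that point? Bond orders are Wiberg bond orders in the IAO basis and charges are IAO charges, at B3LYP-D3(BJ)/def2-SVP. The forming bonds stand at a C1-C4 bond order of 0.39 at the transition state and an O8-C5 bond order of 0.32. Inside the dipole and across the alkene, the same structure has a C1-S7 bond order of 1.29, a C4-C5 bond order of 1.44 and an S7-O8 bond order of 1.13. Between the partners, partner B has given up 0.11 e of charge at the transition state, and partner A has taken up 0.11 e of charge at the transition state. The frontier orbitals stand beside this: the gap from the HOMO of partner B to the LUMO of partner A at B3LYP-D3(BJ)/def2-SVP, 5.0 eV, is smaller than the gap from the HOMO of partner A to the LUMO of partner B at B3LYP-D3(BJ)/def2-SVP, 6.6 eV. On the scale of the full change, C1-C4 has made 40% of its change in bond order at the transition state, and O8-C5 has made 33% of its change in bond order. The forecast that the carbon-oxygen bond would be the more advanced does not hold: by this measure, the carbon-carbon bond leads. The two forming bonds have made 36% of their change in bond order on average, with a synchronicity of 0.91 at the transition state. The blind forecast that the transition state would be central does not hold: the transition state is early.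

What remains is the height of the climb. Energies are given in free energy (harmonic, 1 M) at B3LYP-D3(BJ)/def2-TZVP//B3LYP-D3(BJ)/def2-SVP in the gas phase, unless something else is named, and a barrier is counted from the separated molecules. For the whole step the calculation yields a reaction energy in free energy (harmonic, 1 M) between the separate, relaxed molecules of the two sides at B3LYP-D3(BJ)/def2-TZVP//B3LYP-D3(BJ)/def2-SVP in the gas phase that comes to -7.8 kcal/mol. Next comes the barrier. Keeping the structures of the saddle point and of the minima on both sides as B3LYP-D3(BJ)/def2-SVP gave them, the barrier in free energy (harmonic, 1 M) above the separated molecules in the gas phase is 22.1 kcal/mol at B3LYP-D3(BJ)/def2-SVP, 34.9 kcal/mol at B3LYP/6-31G(d), 26.9 kcal/mol at M06-2X/6-31G(d), 36.4 kcal/mol at ωB97X-D/def2-TZVP and 31.1 kcal/mol at B3LYP-D3(BJ)/def2-TZVP. The blind forecast of 27.0 kcal/mol for the barrier in free energy (harmonic, 1 M) above the separated molecules at B3LYP-D3(BJ)/def2-TZVP//B3LYP-D3(BJ)/def2-SVP in the gas phase lies 4.1 kcal/mol under the calculated value. For steps of this kind the more reliable ωB97M-V/def2-TZVP puts the reaction energy about 10 kcal/mol lower than B3LYP-D3(BJ)/def2-TZVP does, which would make it about -18 kcal/mol in free energy for this step.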